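The case begins with the drawn structures: `O=C(N1CCCCC1)/[CH:3]=[CH:1]/C=C/c1ccsc1.C1[CH:9]=[CH:5][CH:7]=[CH:2]1.FC(F)(F)c1cc(NC(=S)NC2CCCCC2)cc(C(F)(F)F)c1>>O=C(N1CCCCC1)[C@H:3]1[C@H:1](/C=C/c2ccsc2)[C@H:9]2C[C@@H:2]1[CH:7]=[CH:5]2.FC(F)(F)c1cc(NC(=S)NC2CCCCC2)cc(C(F)(F)F)c1`. As drawn, the step is a Diels-Alder reaction of an unsaturated carbonyl compound with a thiourea beside it. In the substrate, C3 carries the amide carbonyl, whose nitrogen belongs to a piperidine ring, and C1 carries the vinyl arm that ends in a thiophene ring. In the cyclopentadiene, C9 and C2 are joined through the methylene carbon, and C5 and C7 are the inner carbons of the diene. Across the drawing, C1-C9 and C3-C2 form, C3-C1, C9-C5 and C7-C2 drop to single bonds, and C5-C7 turns into a double bond. In the product, the methylene carbon bridges C9 and C2, and the vinyl arm remains on C1. The aryl cyclohexyl thiourea is drawn unchanged on both sides.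

The forecaster had the structures, the bonds that change, the method and the questions, but no number. The forecaster reasoned that the piperidine amide would be a weak acceptor, because nitrogen donation into the carbonyl would offset much of its pull. The forecaster expected the thienyl-vinyl arm to lose part of its conjugation with the reacting alkene, which should make the substrate fairly sluggish. The forecaster argued that the aryl cyclohexyl thiourea would act as a double donor to the amide oxygen and should win back part of that cost. The forecaster assumed that a stacked, bound arrangement of the reactants would raise the value. The forecaster concluded with one figure for the barrier after weighing these effects.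

For the geometry, the forecaster reasoned that the activated carbonyl would make C1 the electrophilic end, so C1-C9 should run ahead of C3-C2. The forecaster expected negative charge to develop at C3 and on the carbonyl oxygen. The forecaster thought that substitution at C1 and the vinyl arm would temper this difference, and it expected moderate asynchrony between the new bonds.

Now the calculation. Barriers count from the path's first minimum, as gas-phase electronic energy; at the start of the path the molecules form a single complex. Behind both energies and geometries stands the neural network potential OrbMol v2. The potential was built to copy ωB97M-V with def2-TZVPD. A small network taught on related steps at the potential's target DFT level corrected geometries and energies alike. For this step the calculation returns an activation barrier of 20.1 kcal/mol. The blind forecast of 18.0 kcal/mol for the barrier proved 2.1 kcal/mol too low. The step carries an energy of reaction of -22.0 kcal/mol from one end of the path to the other, with the products still together as one complex. Only one starting conformer and arrangement of the partners was followed.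

Next, the bonds. Wiberg bond orders were taken from GFN2-xTB. The new bonds show a C1-C9 bond order of 0.34 at the saddle point and a C3-C2 bond order of 0.29. On the substrate side, the saddle point has a C3-C1 bond order of 1.40. Within the cyclopentadiene ring, the same structure has a C9-C5 bond order of 1.44, a C5-C7 bond order of 1.40 and a C7-C2 bond order of 1.47.

As finished bonds, the new pair shows a C1-C9 distance of 1.56 Å at the product end and C3-C2 at 1.57 Å at the path's product end. The computed saddle point has C1-C9 at 2.14 Å. The guess of 2.15 Å for C1-C9 turned out 0.01 Å too long. The other new bond stands at C3-C2 at 2.26 Å at the transition state. The forecast of 2.42 Å for C3-C2 was 0.16 Å too long. The drawing leaves out a hydrogen bond from a hydrogen on nitrogen of the aryl cyclohexyl thiourea to a carbonyl oxygen, present at all three points. A hydrogen bond that is not drawn joins another hydrogen on nitrogen of the aryl cyclohexyl thiourea to a carbonyl oxygen at all three points. The carbonyl group on the alkene lies away from the diene (exo), and the other approach is not told here.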